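Look first at what sits around the reacting atoms in `C/[N:8]=[CH:9]/[O:4][c:2]1ccc(-c2ccccc2F)cn1>>C[N:8]([CH:9]=[O:4])[c:2]1ccc(-c2ccccc2F)cn1`. C2 is a pyridine ring carbon, joined to the ring nitrogen and carrying O4. O4 is bonded to C9, which carries one hydrogen and is double-bonded to N8. N8 carries a methyl group. The fluorophenyl ring stands on another carbon of the pyridine. As drawn, from left to right, this step is a Chapman rearrangement. C2-N8 forms and C2-O4 breaks, so the pyridine ring moves from O4 to N8. O4-C9 rises to a double bond and C9-N8 drops to a single bond.

The forecaster pictured N8, C9, O4 and C2 held in a tight arrangement at the saddle point. It reasoned that attack at C2 should be slow because the ring should give up its aromatic character. It also reasoned that the ring nitrogen next to C2 should take up the negative charge and ease the attack. The forecaster concluded that the barrier should come from the balance of these costs against that help. The forecaster expected the step to run downhill. It reasoned that the strong carbon-oxygen double bond of the amide should outweigh the aryl ether and imine bonding of the reactant.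

Now the numbers: the level is ωB97M-V/def2-TZVP//B3LYP-D3(BJ)/def2-SVP in the gas phase, the energies are given in electronic energy and a barrier is counted from the reactant at its lowest located minimum, unless something else is named. The calculation gives a 39.2 kcal/mol barrier above the reactant at its lowest located minimum, in electronic energy at ωB97M-V/def2-TZVP//B3LYP-D3(BJ)/def2-SVP in the gas phase. The blind forecast of 32.0 kcal/mol for the barrier in electronic energy above the reactant at its lowest located minimum at ωB97M-V/def2-TZVP//B3LYP-D3(BJ)/def2-SVP in the gas phase came out 7.2 kcal/mol too low.

With zero-point energy included, the saddle point shows a 37.6 kcal/mol barrier above the reactant at its lowest located minimum, in electronic energy with zero-point energy at ωB97M-V/def2-TZVP//B3LYP-D3(BJ)/def2-SVP in the gas phase. Enthalpy comes next, with a 37.5 kcal/mol barrier above the reactant at its lowest located minimum, in enthalpy at ωB97M-V/def2-TZVP//B3LYP-D3(BJ)/def2-SVP in the gas phase. Free energy follows, with a 38.0 kcal/mol barrier above the reactant at its lowest located minimum, in free energy (harmonic, 1 atm) at ωB97M-V/def2-TZVP//B3LYP-D3(BJ)/def2-SVP in the gas phase. At the other standard state, the harmonic treatment shows a 38.0 kcal/mol barrier above the reactant at its lowest located minimum, in free energy (harmonic, 1 M) at ωB97M-V/def2-TZVP//B3LYP-D3(BJ)/def2-SVP in the gas phase.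

The treatment of low modes after Grimme gives each vibration an entropy between that of a harmonic oscillator and that of a free rotor, closer to the rotor the softer the vibration, while zero-point energy and enthalpy stay harmonic. With that treatment, the saddle point shows a 37.8 kcal/mol barrier above the reactant at its lowest located minimum, in free energy (low modes after Grimme, 1 atm) at ωB97M-V/def2-TZVP//B3LYP-D3(BJ)/def2-SVP in the gas phase. The same treatment at the other standard state brings a 37.8 kcal/mol barrier above the reactant at its lowest located minimum, in free energy (low modes after Grimme, 1 M) at ωB97M-V/def2-TZVP//B3LYP-D3(BJ)/def2-SVP in the gas phase.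

So far the count began at the reactant's lowest minimum. The path itself starts from a minimum of its own. Counted from there, the saddle point shows a 39.9 kcal/mol barrier above the minimum at the reactant end of the path, in electronic energy at ωB97M-V/def2-TZVP//B3LYP-D3(BJ)/def2-SVP in the gas phase.

Now to where the step leads. The path ends with a -20.9 kcal/mol reaction energy between the minima at the two ends of the path, in electronic energy at ωB97M-V/def2-TZVP//B3LYP-D3(BJ)/def2-SVP in the gas phase. The calculation also records a -25.1 kcal/mol reaction energy between the minima at the two ends of the path, in electronic energy at B3LYP-D3(BJ)/def2-SVP in the gas phase. Another count brings a -22.2 kcal/mol reaction energy between the reactant and the product, each at its lowest located minimum, in electronic energy at ωB97M-V/def2-TZVP//B3LYP-D3(BJ)/def2-SVP in the gas phase. As for where the step lands, the blind forecast of -18.0 kcal/mol for the reaction energy in electronic energy between the reactant and the product, each at its lowest located minimum at ωB97M-V/def2-TZVP//B3LYP-D3(BJ)/def2-SVP in the gas phase came out 4.2 kcal/mol too high.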